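Student: Can you walk me through this step, `c1c(ccc(c1)[C@@H]1[N:8]2CCC[C@H]2C(N1c1ccc([N+](=O)[O-])cc1)=O)Cl.[CH3:1][Br:6]>>O=C1[C@@H]2CCC[N@+:8]2([CH3:1])[C@@H](c2ccc(Cl)cc2)N1c1ccc([N+](=O)[O-])cc1.[Br-:6]`?

Tutor: Gladly. Begin with the drawing. The substrate holds two fused five-membered rings, and N8 stands where they meet. N8 carries three carbons: a ring methylene, the ring-fusion carbon beside the carbonyl group, and the carbon bearing the para-chlorophenyl group. That aryl-bearing carbon also binds the second ring nitrogen, which carries the para-nitrophenyl group. C1, across from it, is a methyl carbon with three hydrogens and Br6.

The step is an SN2 attack on an alkyl halide by a tertiary amine.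

Two bonds change: N8-C1 forms and C1-Br6 breaks. In the product, N8 has four carbons and a formal positive charge, and Br6 is bromide.

Now compare the two sides. The bromomethane has a C1-Br6 length of 1.94 Å at the reactant end of the path, and the product has N8-C1 of length 1.49 Å in the path's last minimum. What do these two bonds look like at the saddle point? That structure shows N8-C1 measuring 1.90 Å and C1-Br6 at 2.50 Å in the transition state. What angle do the three reacting atoms make there? The same structure has N8-C1-Br6 at 179° at the saddle.

How far has each bond changed? Here Wiberg bond orders and charges are from GFN2-xTB. The saddle point has a bond order of 0.40 for N8-C1 in the transition structure and a bond order of 0.54 for C1-Br6. And which partner gives electrons? The substrate has given up charge at the saddle point, and the bromomethane has taken up charge at the transition state.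

Finally, how high is the climb?

The origin of both energies and geometries is a neural network potential named OrbMol v2.

Gas-phase electronic energy is meant, counted from the complex of both partners, unless noted.

The computation shows a 33.8 kcal/mol barrier. The barrier is that of a single starting conformer. The potential stands in for ωB97M-V/def2-TZVPD.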